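In `C=[C:6]=[C:8](N)/[N:2]=[CH:5]\C>>C=[C:6]1[N:2]2[C@@:8]1(N)[C@H:5]2C`, the bonds I have to make are C8-C5 and N2-C6, and the double bonds I have to give up are C8-C6 and C5-N2, each of which drops to a single bond. The bonds that change in this step: a carbon-carbon bond forms, a carbon-nitrogen bond forms, a carbon-carbon double bond becomes a single bond and a carbon-nitrogen double bond becomes a single bond; the members of its class, steps that start from one molecule, drawn from a public data set and recomputed here, share this pattern. The class takes in which changing bonds share an atom and leaves out all else in a structure; in size the members go up to 9 non-hydrogen atoms. The starting material is an open chain with an allene at one end and an imine at the other. The allene runs from a methylene carbon through C6 to C8. C8 carries an amino group and is joined by a single bond to N2, the imine nitrogen. C5, the imine carbon, carries one hydrogen and a methyl group. Seven non-hydrogen atoms make up the chain with its amino branch, and four of them, C5, C6, C8 and N2, carry all the bond changes. The product holds two three-membered rings that share the N2-C8 bond: one made of N2, C6 and C8, the other of N2, C5 and C8. N2 now sits at the junction, bonded to C5, C6 and C8. C8, the other junction atom, bears the amino group beside its three ring bonds. C5 bears its hydrogen and methyl group, and C6 bears the methylene carbon through a double bond outside the ring. The drawing of the product gives C8 and C5 a defined configuration. Counted from the minimum at the reactant end of the path: electronic energies, gas phase, geometries from B3LYP-D3(BJ)/def2-SVP throughout. The barrier of this step: 63.2 kcal/mol at M06-2X/def2-TZVP; 63.5 kcal/mol at ωB97M-V/def2-TZVP; the move, +0.3 kcal/mol. In its class, 91 steps computed alike, the same change comes to -1.3 kcal/mol in the median and to between -2.8 kcal/mol and +0.5 kcal/mol in eight of ten: this step lies inside that span. A median move of -1.3 kcal/mol is less than the scatter around it: the allowance counts for more than the median; the barrier at ωB97M-V/def2-TZVP of a next step computed alike is estimated by its barrier at M06-2X/def2-TZVP with the class's median added, give or take 1.8 kcal/mol: in the class itself that held for eight of ten or more of the steps. Taken as it is, this step's barrier at M06-2X/def2-TZVP misses the one at ωB97M-V/def2-TZVP by 0.3 kcal/mol; with the median added the sum reads 61.9 kcal/mol and misses by 1.6 kcal/mol: within the allowance; here the barrier at M06-2X/def2-TZVP taken as it is lies nearer than the sum. This step is one of the 91 steps counted.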